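`CC(C)(C)[C:7](/[CH:3]=[CH:5]\[CH:4]=[CH2:9])=[C:8]=O`

A: Start with what is drawn in the reactant. A tert-butyl group sits on C7, and C7 also carries the ketene carbon C8, which holds the oxygen. C7 is bonded to C3 as well. From C3 the chain runs through C5 and C4 to C9, a methylene end. C3, C5 and C4 each carry one hydrogen, and C7 and C8 carry none.

B: And the step as a whole?

A: With labels on the reacting atoms, it is `CC(C)(C)[C:7](/[CH:3]=[CH:5]\[CH:4]=[CH2:9])=[C:8]=O>>CC(C)(C)[C:7]1=[CH:3][CH:5]=[CH:4][CH2:9][C:8]1=O`.

B: Which atoms make up the ring on the right?

A: The product as drawn holds a six-membered ring. Going round it, the atoms are C7, C3, C5, C4, C9 and C8. The tert-butyl group stays on C7, and the oxygen stays on C8.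

B: Which bonds have to change?

A: C8-C9 is the new bond, and it closes the ring. C7-C3 rises to a double bond, and so does C5-C4. C8-C7 drops to a single bond, as do C3-C5 and C4-C9. The step drawn here, read from left to right, is a six-electron ring closure of a dienylketene to a cyclohexa-2,4-dienone.

B: On what footing do we count energies and bonds?

A: What follows is electronic energy at B3LYP-D3(BJ)/def2-SVP in the gas phase wherever nothing else is named, with each barrier counted from the minimum at the reactant end of the path. Alongside that, bond orders are Wiberg bond orders in the IAO basis and charges are IAO charges.

B: Then look at C8 and C9. How far apart do they stand on the path?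

A: 26% into the stretch of the path in which the bonds change, the electronic energy at B3LYP-D3(BJ)/def2-SVP in the gas phase stands at 6.6 kcal/mol above the minimum at the reactant end of the path; C8-C9 is 2.39 Å long (bond order 0.15).

B: Where does the transition state lie?

A: The transition state comes at 42% of the stretch of the path in which the bonds change, and judged by how far the bond changes have come, the transition state is early.

B: How high does it stand?

A: The calculation gives a barrier of 8.0 kcal/mol in electronic energy above the minimum at the reactant end of the path at B3LYP-D3(BJ)/def2-SVP in the gas phase. Beside it stands a barrier of 11.6 kcal/mol in electronic energy above the minimum at the reactant end of the path at ωB97M-V/def2-TZVP//B3LYP-D3(BJ)/def2-SVP in the gas phase.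

B: How many stages does the path have?

A: The path runs in one stage.

B: Back to C8-C9. What does that bond show at the next point we take?

A: 51% into the stretch of the path in which the bonds change, the electronic energy at B3LYP-D3(BJ)/def2-SVP in the gas phase stands at 7.2 kcal/mol above the minimum at the reactant end of the path; C8-C9 is 2.12 Å long (bond order 0.41). The point at 51% of that stretch is not the path's end: its energy stands 39.1 kcal/mol above the minimum at the product end of the path. The step has a reaction energy in electronic energy between the minima at the two ends of the path at B3LYP-D3(BJ)/def2-SVP in the gas phase that comes to -31.9 kcal/mol.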